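Question: which bonds change between the two sides of this step, and what does the calculation make of its reaction energy?

In the drawing `FC(F)(F)c1ccc(/[CH:7]=[CH:3]/[CH2:1][N:2]=[N+:8]=[N-:4])cc1>>FC(F)(F)c1ccc([C@@H:7]([N:4]=[N+:8]=[N-:2])[CH:3]=[CH2:1])cc1`, the azide group sits on the methylene carbon C1, C3 stands next to it as the inner alkene carbon, and C7, the outer alkene carbon, carries the aromatic ring with the trifluoromethyl group at its para position. The step drawn here, read from left to right, is a [3,3]-sigmatropic shift of an allylic azide (Winstein rearrangement).

The molecule on the left, `[N-:4]=[N+:8]=[N:2][CH2:1]/[CH:3]=[CH:7]/c1ccc(C(F)(F)F)cc1`, is a primary allylic azide, with its alkene drawn trans. The molecule on the right, `[CH2:1]=[CH:3][C@H:7]([N:4]=[N+:8]=[N-:2])c1ccc(C(F)(F)F)cc1`, is an isomer of it, a secondary allylic azide: the azide group stands on C7, and C1 is the methylene end of a vinyl group. The six atoms N4, N8, N2, C1, C3 and C7 make up an open chain on the left. N4 and C7 are the two ends of that chain, and N2-C1 is its middle bond. The new bond on the product side is N4-C7, and the bond gone from the reactant side is N2-C1. C1-C3 rises to a double bond, and C3-C7 drops to a single bond. N2 is the nitrogen bonded to carbon on the left and the terminal nitrogen on the right, and N4 takes the opposite part. The formal negative charge is drawn on N4 on the left and on N2 on the right. On the right, C7 is a stereocentre, drawn as a single enantiomer.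

A single level serves throughout, B3LYP-D3(BJ)/def2-SVP in the gas phase, for geometries and harmonic frequencies too; each reaction energy is the difference between the reactant and the product, each at its lowest located minimum: what the product side has, less what the reactant side has; in this class one molecule becomes another. This step's reaction energy: 4.3 kcal/mol in electronic energy, 3.7 kcal/mol with zero-point energy; the correction is -0.6 kcal/mol. The correction is a change in zero-point energy, the energy that every vibration keeps even at absolute zero: no molecule is gained or lost here, so the correction reflects stiffer or softer vibrations, not more or fewer of them. Over 14,077 computed steps of every class in which one molecule becomes another (up to 26 non-hydrogen atoms), 0.0 kcal/mol is the median correction, and from -0.9 kcal/mol to +1.8 kcal/mol lie four in five; so a step of no known class is estimated by its electronic reaction energy unchanged, with 1.8 kcal/mol as the margin. Among 108 counted steps of this class the median correction is -0.5 kcal/mol; -0.9 kcal/mol to -0.3 kcal/mol holds four in five; this step's own correction lies inside that range. To estimate the reaction energy with zero-point energy of a further step of this class, take 0.5 kcal/mol off its electronic reaction energy and allow 0.4 kcal/mol, that range's farthest reach from its median; the two margins come from how far the corrections scatter; the error of the level itself is in neither. Here the rule by the count of molecules leaves 4.3 kcal/mol as it stands, and the calculation gives 3.7 kcal/mol: a gap of 0.6 kcal/mol, inside that rule's margin of 1.8 kcal/mol. Worked with the class's median, 4.3 kcal/mol less 0.5 kcal/mol comes to 3.8 kcal/mol, 0.1 kcal/mol from the computed 3.7 kcal/mol, inside the class's margin of 0.4 kcal/mol; on this step the class's rule is the closer of the two.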